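`CCO[C:5]1=[CH:3][C@@H:4](c2ccccc2)[S:6](=O)(=O)[CH2:7]1>>CCO[C:5](/[CH:3]=[CH:4]/c1ccccc1)=[CH2:7].O=[S:6]=O`

`O=C[C:5]1=[CH:3][C@@H:4](c2ccccc2)[S:6](=O)(=O)[CH2:7]1>>O=C[C:5](/[CH:3]=[CH:4]/c1ccccc1)=[CH2:7].O=[S:6]=O`

The pair shown is made of two reactions of a single class: each time, from left to right as drawn, a cheletropic loss of sulfur dioxide from a 3-sulfolene to a diene.

The ethoxy member and the formyl member share one change of connectivity: on the left-hand side stands one molecule, and on the right-hand side stand two. That molecule contains a five-membered ring of S6, C4, C3, C5 and C7. S6 carries two oxygen atoms, C4 carries a phenyl ring and is a stereocentre, C3 and C5 share the double bond, and C7 is a methylene carbon between C5 and S6. The right-hand side holds sulfur dioxide, made of S6 and its two oxygen atoms, and an open-chain diene whose four-carbon backbone runs C4, C3, C5, C7. Two bonds break, C4-S6 and C7-S6, and S6 leaves the ring with them. C4-C3 rises to a double bond, C5-C7 rises to a double bond, and C3-C5 drops to a single bond. The one group that is changed is the substituent on C5: the ethoxy member has an ethoxy group, bound through its oxygen atom, and the formyl member has a formyl group, bound through its carbon atom. On the left-hand side this group sits on C5, an atom of the ring double bond, and C5 stands next to C7, which loses its bond to S6. On the right-hand side the group is still on C5, now the diene carbon that joins C3 to the methylene end C7.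

Both reaction energies are defined alike: the difference between the separate, relaxed molecules of the two sides, with the left-hand side subtracted; lower means more negative or less positive, and a lower member is named only where the two differ by more than 1.0 kcal/mol; neither the level nor the medium changes: each number is a reaction energy at B3LYP-D3(BJ)/def2-SVP in the gas phase; neither kind of energy has structures of its own: structures and harmonic frequencies are those of B3LYP-D3(BJ)/def2-SVP; the conditions behind a free energy are an ideal gas at 1 atm for each molecule, and 298.15 K; both reactions split one molecule into two; the entropy gained with the new free motion enters only the free energy, with a minus sign.

For the reaction energy in electronic energy the calculation returns 4.5 kcal/mol for the ethoxy member and 5.5 kcal/mol for the formyl member: too close to call, the difference being 1.0 kcal/mol.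

In free energy the ethoxy member shows a reaction energy of -12.0 kcal/mol, the formyl member one of -10.6 kcal/mol; the two differ by 1.4 kcal/mol, with the ethoxy member the lower.

The difference, the formyl member's reaction energy less the ethoxy member's, is what a formal exchange would cost or give: the formyl member's reaction forwards together with the ethoxy member's backwards.

On going from electronic energy to free energy the reaction energy of the ethoxy member shifts by -16.5 kcal/mol, the one of the formyl member by -16.1 kcal/mol; that takes the difference from +1.0 kcal/mol to +1.4 kcal/mol: a change of 0.4 kcal/mol.

For 365 counted pairs from 285 reactions of the class, the median sizes are 16.4 kcal/mol for the shift of a reaction energy and 0.4 kcal/mol for the change of a difference; in eight pairs out of ten the change stays at 0.8 kcal/mol or less; of 269 pairs with a lower member in electronic energy, that member is still the lower in free energy in 248, the other one in none, and the call is too close in 21; the pairs counted for the class include this pair.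

In the case of one more pair from this class, the difference in electronic energy is kept as the estimate in free energy, with 0.8 kcal/mol either way covering eight cases out of ten; the lower member stays the lower in 248 of 269 pairs that can be ranked; one reaction energy alone shifts by 16.4 kcal/mol in the median, at least double the 0.4 kcal/mol of a difference; agreement between the two settings is counted; the accuracy of the harmonic treatment is a separate matter.

This pair: a change of 0.4 kcal/mol in the difference, within the 0.8 kcal/mol that covers eight pairs in ten; no ranking can be given in electronic energy; in free energy the ethoxy member is the lower.

How often such an estimate holds was counted on some computed cases of the class; for further cases it may hold less often.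

With the geometries unchanged, a better level, ωB97M-V/def2-TZVP, gives electronic reaction energies of +14.3 kcal/mol for the ethoxy member and +15.5 kcal/mol for the formyl member.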